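Question: which bonds are new on the product side of `C[CH:8]=[N+:4]=[N-:9].COC(=O)[C:7]1=[CH:6]C(=O)C=CC1=O>>COC(=O)[C@:7]12C(=O)C=CC(=O)[C@H:6]1[N:9]=[N:4][C@H:8]2C`, and what does the count of molecules on the two sides say of this step?

Answer. In the quinone `COC(=O)[C:7]1=[CH:6]C(=O)C=CC1=O`, the ester group sits on C7 and a hydrogen on C6, and each of these two ring carbons stands next to a ring carbonyl group. In the diazo compound `C[CH:8]=[N+:4]=[N-:9]`, C8 carries a methyl group and a hydrogen, N4 is the central nitrogen with a positive formal charge, and N9 is the terminal nitrogen with a negative formal charge. The step drawn here, read from left to right, is a 1,3-dipolar cycloaddition of a diazo compound to an alkene.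

Two molecules stand on the left and one on the right, the product `COC(=O)[C@:7]12C(=O)C=CC(=O)[C@H:6]1[N:9]=[N:4][C@H:8]2C`. C8-C7 is a new bond, joining the methyl-bearing carbon of the diazo compound to the ester-bearing ring carbon. N9-C6 is the other new bond, joining the terminal nitrogen to the hydrogen-bearing ring carbon. C8-N4 drops to a single bond, and C7-C6 drops to a single bond. The product is bicyclic: a five-membered ring with two adjacent nitrogens is fused to a six-membered ring of carbons. The product shows no formal charge on N4 or N9. C7 is a quaternary ring-fusion carbon bearing the ester group, and the methyl group on C8 stands on the neighbouring ring atom. C7, C6 and C8 are each drawn as stereocentres in the product.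

The geometries, the harmonic frequencies and the energies all come from one level, B3LYP-D3(BJ)/def2-SVP in the gas phase; in this class two molecules become one; each reaction energy is the difference between the separate, relaxed molecules of the two sides: what the product side has, less what the reactant side has; each species counts as an ideal gas at 1 atm, 298.15 K. This step's reaction energy: -30.1 kcal/mol in electronic energy, -12.5 kcal/mol in free energy; the correction is +17.6 kcal/mol. By itself the entropy term is +14.7 kcal/mol: of two molecules' translation and rotation only one molecule's is left in the product; the rest of the correction, +2.9 kcal/mol, is zero-point energy and thermal enthalpy. Taking every class together, over 22,021 computed steps in which two molecules become one, none larger than 28 non-hydrogen atoms, the median of the corrections is +18.1 kcal/mol and four in five fall between +16.1 kcal/mol and +19.7 kcal/mol; for a step whose class is not counted, that gives: electronic reaction energy plus 18.1 kcal/mol, margin 2.0 kcal/mol. That margin comes from the classes counted, most of them cycloadditions, and does not hold for every class: many steps that join two molecules add only about 15 kcal/mol. Within the class, over 719 counted steps, the correction has its median at +18.4 kcal/mol; +17.2 kcal/mol to +19.5 kcal/mol holds four of five; the step told here stands inside that range. The finer rule puts the reaction energy in free energy of a further step of the class at its electronic reaction energy plus 18.4 kcal/mol, margin 1.2 kcal/mol, that range's farthest reach from its median; neither margin says how accurate a reaction energy is at this level: each measures the spread of the correction. On this step, by the count of molecules alone, -30.1 kcal/mol plus 18.1 kcal/mol gives -12.0 kcal/mol, 0.5 kcal/mol from the computed -12.5 kcal/mol: inside the count's margin of 2.0 kcal/mol. The class's rule, worked likewise: -30.1 kcal/mol plus 18.4 kcal/mol gives -11.7 kcal/mol, 0.8 kcal/mol from the computed -12.5 kcal/mol, inside the class's margin of 1.2 kcal/mol; the nearer estimate is the coarser one. With the geometries unchanged, a better level, ωB97M-V/def2-TZVP, gives this step an electronic reaction energy of -37.1 kcal/mol.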